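On seeing the two molecules, the forecaster thought of a three-atom unit closing across a triple bond. The drawn structures say as much. The reaction is `C[C:2](C#N)=[N+:9]=[N-:7].Cl[C:6]#[CH:5]>>C[C@:2]1(C#N)[N:9]=[N:7][CH:5]=[C:6]1Cl`, and partner A is `C[C:2](C#N)=[N+:9]=[N-:7]`, which bears C2, N7 and N9, and partner B is `[CH:5]#[C:6]Cl`, which bears C5 and C6. C2 carries a methyl group and a cyano group, C6 carries the chlorine, and C5 carries the hydrogen. The bonds C2-C6 and N7-C5 form, and the product is a five-membered ring.

How would the substituents bear on the two contacts? The forecaster reasoned that the cyano group would pull electron density out of the three-atom unit and leave its terminal nitrogen with some electrophilic character. It reasoned that the chlorine would polarise the triple bond, with the hydrogen-bearing carbon expected to be the richer end. The forecaster judged that both pairings would then suit both polarities. The carbon end of the three-atom unit was expected to reach out further than the nitrogen end, so the carbon-carbon contact should be the tighter of the two and the nitrogen-carbon contact the wider.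

How high would the climb be? The forecaster assumed that the cyano group would make the reaction somewhat harder than with a plain diazoalkane, and that the chlorine would help the alkyne only mildly. Its figure for the barrier should be read against that background.

Where on the way would the saddle point lie? The forecaster pictured partial bonds of the lengths it had in mind and a three-atom unit only partly bent, so the transition state was expected to be central.

Now the calculated geometry. The reacting atoms form a ring of five atoms at the saddle point, which carries a single imaginary frequency of 477i cm-1. The optimised structure has C2-C6 at 2.29 Å at the transition state, against C2-C6 at 1.51 Å at the product end of the path. On this carbon-carbon distance, the blind forecast of 2.24 Å for C2-C6 at the transition state came out 0.05 Å too short, which counts as a hit.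

The other contact comes next. The saddle point shows N7-C5 at 2.28 Å, and the ring ends with N7-C5 at 1.42 Å at the product end of the path. The blind forecast of 2.48 Å for N7-C5 at the transition state came out 0.20 Å too long.

What moves in the imaginary mode? In the calculation, C2-C6 makes up 62% of the stretching of the two forming bonds in the imaginary mode, and N7-C5 makes up 38% of the stretching of the two forming bonds in the imaginary mode.

What does the climb cost? A convention is needed here: unless something else is named, an energy here is an electronic energy at ωB97M-V/def2-TZVP on geometries from B3LYP-D3(BJ)/def2-SVP in the gas phase, and a barrier is counted from the separated molecules. Splitting the barrier into its parts, the 17.1 kcal/mol of electronic energy to distort partner A, the 11.2 kcal/mol of electronic energy to distort partner B and the electronic interaction energy of -15.3 kcal/mol between them add up to the barrier of 13.0 kcal/mol in electronic energy above the separated molecules at B3LYP-D3(BJ)/def2-SVP in the gas phase. Between the two partners, the electronic distortion energy of partner B at B3LYP-D3(BJ)/def2-SVP in the gas phase, 11.2 kcal/mol, is smaller than that of partner A, 17.1 kcal/mol.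

How does the choice of functional and basis set bear on the height? With the saddle point and the minima on both sides kept as optimised at B3LYP-D3(BJ)/def2-SVP, the barrier in electronic energy above the separated molecules in the gas phase comes to 13.0 kcal/mol at B3LYP-D3(BJ)/def2-SVP, 15.5 kcal/mol at B3LYP-D3(BJ)/def2-TZVP, 15.8 kcal/mol at M06-2X/6-311+G(d,p), 19.8 kcal/mol at ωB97X-D/def2-TZVP and 16.7 kcal/mol at ωB97M-V/def2-TZVP. The ring closure comes with a -56.3 kcal/mol reaction energy in electronic energy between the separate, relaxed molecules of the two sides at ωB97M-V/def2-TZVP//B3LYP-D3(BJ)/def2-SVP in the gas phase. The height that is to be judged is a barrier in electronic energy above the separated molecules at ωB97M-V/def2-TZVP//B3LYP-D3(BJ)/def2-SVP in the gas phase that comes to 16.7 kcal/mol. Regarding that height, the blind forecast of 17.5 kcal/mol for the barrier in electronic energy above the separated molecules at ωB97M-V/def2-TZVP//B3LYP-D3(BJ)/def2-SVP in the gas phase came out 0.8 kcal/mol too high, which counts as a hit.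

How far have the bonds come at the saddle point? For what follows, charges are IAO charges and bond orders are Wiberg bond orders in the IAO basis, at B3LYP-D3(BJ)/def2-SVP. For the two new bonds, the bond order of C2-C6 at the transition state, 0.27, and that of N7-C5, 0.27, are about the same. The bonds already present stand at a bond order of 1.22 for C2-N9 at the transition state, a bond order of 2.53 for C6-C5 and a bond order of 2.32 for N9-N7. C2-C6 has covered 27% of the way to its product bond order, and N7-C5 has covered 24% of the way to its product bond order. On average the two forming bonds stand at 26% of their change in bond order. As to the place of the saddle point on the path, the blind forecast that the transition state would be central does not hold: this is an early transition state.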